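Notes to self on one step, drawn with labels on the reacting atoms: `COc1cccc([C:4]2=[CH:9][C@@H:6]3O[C@H:2]2[CH:5]=[CH:1]3)c1>>COc1cccc([C:4]#[CH:9])c1.o1[cH:6][cH:1][cH:5][cH:2]1`.

The forecaster thought the oxygen-bridged bicycle would come apart at one saddle, with both sigma bonds partly broken while the new pi bonds were forming.

The step drawn here, read from left to right, is a retro-Diels-Alder loss of an alkyne from a 7-oxanorbornadiene to a furan.

Now the drawing, atom by atom. C2 and C6 are the bridgeheads, and the oxygen joins them directly. One carbon path runs from C2 through C5 and C1 to C6, with a double bond between C5 and C1. The other runs from C2 through C4 and C9 to C6, with a double bond between C4 and C9. C4 carries the aryl ring, which has a methoxy group meta to the point of attachment, and C9 carries one hydrogen. C2-C4 and C6-C9 break, so C4 and C9 leave as the alkyne, and the oxygen stays in the furan with the other four carbons. The hydrogens on C1, C2, C5 and C6 stay in place, and so does the whole methoxyphenyl group.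

To the forecaster the products looked well stabilised, a furan on one side and a triple bond conjugated with the methoxyphenyl ring on the other. The forecaster expected a strong driving force from this. It expected that driving force to keep the barrier down for a bond-breaking step of this kind. The saddle should lie roughly midway along the path, neither reactant-like nor product-like. Both breaking bonds should be stretched but remain well short of full separation.

The aryl group on C4 was expected to make the two bonds differ. The forecaster reasoned that density or radical character developing at C4 would spread into the arene as C2-C4 lengthened. It reasoned that the methoxy group would add some polarizability from the meta position. C6-C9 would get no such help, since it would end at an unsubstituted carbon. C2-C4 was thus expected to be the longer of the two at the saddle, and C6-C9 should stay the shorter.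

Now the calculated saddle. It has a single imaginary frequency of 499i cm-1.

How high does it lie? Unless something else is named, an energy here is an electronic energy at ωB97M-V/def2-TZVP on geometries from B3LYP-D3(BJ)/def2-SVP in the gas phase, and a barrier is counted from the reactant at its lowest located minimum. A check on the medium: going from the gas phase to the SMD (solvation model based on density) continuum model of acetonitrile at B3LYP-D3(BJ)/def2-SVP, in electronic energy, raises the barrier, counted from the reactant at its lowest located minimum, by 1.3 kcal/mol. The same check for the other solvent: going from the gas phase to the SMD (solvation model based on density) continuum model of toluene at B3LYP-D3(BJ)/def2-SVP, in electronic energy, moves the barrier, counted from the reactant at its lowest located minimum, by 0.9 kcal/mol, which counts as about the same. On the height itself, keeping the structures of the saddle point and of the minima on both sides as B3LYP-D3(BJ)/def2-SVP gave them, the barrier in electronic energy above the reactant at its lowest located minimum in the gas phase is 35.5 kcal/mol at B3LYP-D3(BJ)/def2-SVP, 36.2 kcal/mol at B3LYP/6-31G(d), 36.7 kcal/mol at B3LYP-D3(BJ)/6-31G(d), 42.7 kcal/mol at ωB97X-D/def2-SVP and 41.9 kcal/mol at ωB97M-V/def2-TZVP. The blind forecast of 28.0 kcal/mol for the barrier in electronic energy above the reactant at its lowest located minimum at ωB97M-V/def2-TZVP//B3LYP-D3(BJ)/def2-SVP in the gas phase lies 13.9 kcal/mol under the calculated value. For the step as a whole the calculation has a 14.2 kcal/mol reaction energy in electronic energy between the separate, relaxed molecules of the two sides at ωB97M-V/def2-TZVP//B3LYP-D3(BJ)/def2-SVP in the gas phase. In electronic energy at this level the step is uphill, so the forecaster's guess of a strong driving force does not hold.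

Next the two breaking bonds, one at a time. The optimised structures have C6-C9 at 1.54 Å at the reactant end of the path and C6-C9 at 1.95 Å at the transition state. The forecast of 2.12 Å for C6-C9 is 0.17 Å longer than the calculated value. The other bond comes next, with C2-C4 at 1.56 Å at the reactant end of the path and C2-C4 at 2.36 Å at the transition state. The forecast of 2.28 Å for C2-C4 is 0.08 Å shorter than the calculated value and counts as a hit.

Moving from distances to bonding, charges are IAO charges and bond orders are Wiberg bond orders in the IAO basis, at B3LYP-D3(BJ)/def2-SVP. With that settled, the saddle has a bond order of 0.51 for C6-C9 at the transition state and a bond order of 0.29 for C2-C4. Around the ring that ends as furan, the bonds stand at a bond order of 1.25 for C6-C1, a bond order of 1.35 for C5-C2 and a bond order of 1.54 for C1-C5. In the departing unit the calculation has a bond order of 2.34 for C4-C9. Of the stretching of the two breaking bonds in the imaginary mode, C6-C9 makes up 65%.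

How far has each bond come along its own change? C6-C9 stands at 48% of its change in bond order at the transition state. C2-C4 stands at 69% of its change in bond order. On average the two breaking bonds stand at 59% of their change in bond order. At the transition state, C6-C9 is less advanced than C2-C4. As for the overall look of the saddle, the blind forecast that the transition state would be central holds: this is a central transition state.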